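Which bonds have to be made and which broken in `COC(=O)[C:7]1=[C:1](c2cc(F)cc(F)c2)[C@@H:9]2O[C@H:2]1[CH:8]=[CH:4]2>>COC(=O)[c:7]1[c:1](-c2cc(F)cc(F)c2)[cH:9]o[cH:2]1.[CH:4]#[CH:8]`? C9-C4 and C2-C8 break, and every other change is a change of bond order between atoms that are already bonded in the reactant.

As drawn, from left to right, this step is a retro-Diels-Alder loss of an alkyne from a 7-oxanorbornadiene to a furan.

What does the reactant look like around those two bonds? In `COC(=O)[C:7]1=[C:1](c2cc(F)cc(F)c2)[C@H:9]2[CH:4]=[CH:8][C@@H:2]1O2`, C9 and C2 are the bridgehead carbons. Each bears one hydrogen, and the two are linked through the bridging oxygen. Two carbon bridges also join them. One runs from C9 through C1 and C7 to C2, with C1-C7 drawn as a double bond. The other runs from C9 through C4 and C8 to C2, with C8-C4 drawn as a double bond. The bonds that break are the ones tying this second bridge to the bridgeheads.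

What sits at the reacting atoms? C7 carries the methyl ester group. C1 carries a phenyl ring with a fluorine atom at each meta position. C4 and C8 carry one hydrogen each and nothing else, and all the substituents of the molecule stand on the bridge that stays behind.

What becomes of the five-membered ring of the oxygen, C9, C1, C7 and C2? C9-C1 rises to a double bond, C7-C2 rises to a double bond, and C1-C7 drops to a single bond. That ring is now the furan, with the ester group on C7 and the fluorinated phenyl ring on C1.

What becomes of the other bridge? C8-C4 rises to a triple bond, and the two carbons depart as the alkyne `C#C`.

Geometries from B3LYP-D3(BJ)/def2-SVP; on them electronic energies in the gas phase, barriers from the reactant at its lowest located minimum. This step's barrier reads 39.0 kcal/mol at B3LYP/def2-SVP and 38.7 kcal/mol at B3LYP-D3(BJ)/def2-SVP, a move by -0.3 kcal/mol. That move has a median of 0.0 kcal/mol in its class (193 steps computed alike) and runs from -0.5 kcal/mol to +0.7 kcal/mol in eight of ten: this step lies inside that span. The class's median move, 0.0 kcal/mol, is small: what counts on a next step of this class computed alike is the allowance: the barrier at B3LYP/def2-SVP with the median added came within 0.7 kcal/mol of the barrier at B3LYP-D3(BJ)/def2-SVP in eight of ten or more of these steps. For this step too the sum came within the allowance: 39.0 kcal/mol, 0.3 kcal/mol from its barrier at B3LYP-D3(BJ)/def2-SVP; taken as it is, the barrier at B3LYP/def2-SVP misses that at B3LYP-D3(BJ)/def2-SVP by 0.3 kcal/mol; this step is one of the 193 steps counted.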